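`COC(=O)C[N+:2](=[CH2:4])[O-:1].C[C:9]1=[CH:7]C1`

Look at what sits on the reacting atoms here, and you find a methyl group on C9 and a hydrogen on C7: `COC(=O)C[N+:2](=[CH2:4])[O-:1].C[C:9]1=[CH:7]C1>>COC(=O)C[N:2]1[CH2:4][C@@:9]2(C)C[C@H:7]2[O:1]1`. As drawn, from left to right, this step is a 1,3-dipolar cycloaddition of a nitrone to an alkene. The ring that holds the reacting double bond sits under the dipole's middle atom, and the group on that ring's reacting carbon points away from that atom. Start with the nitrone. C4 is a methylene end, double-bonded to N2; N2 carries the positive charge, O1 carries the negative one, and N2 also bears a methylene that links it to the methyl ester group. What is the other molecule? It is a cyclopropene with C9 and C7 as its double-bonded pair and an unlabelled methylene as the third ring atom. Which bonds change? Two bonds form: C4-C9 forms between the methylene end and the methyl-bearing carbon, and O1-C7 forms between the oxygen and the carbon that bears the hydrogen. C4-N2 drops to a single bond, and C9-C7 drops to a single bond. What do you get? The product has no formal charges. N2, C4, C9, C7 and O1 make a five-membered ring, fused at C9 and C7 to the three-membered ring, and the drawing fixes the configuration at both carbons. The geometries are those optimised in the gas phase, and a solvent model enters by single-point energies on them; barriers are told in electronic energy, at B3LYP-D3(BJ)/def2-SVP; as its zero a barrier has the separated molecules. This step has a barrier of 3.1 kcal/mol in the gas phase and one of 5.1 kcal/mol in a conductor-like polarizable continuum model of toluene; that makes a shift of +2.0 kcal/mol. In the class as counted, 489 steps, the same change of medium shifts the barrier by +1.6 kcal/mol in the median, and by +0.9 kcal/mol to +2.4 kcal/mol in eight of ten; this step is not one of the counted; it lies within that span. For a further step that belongs to this class, add 1.6 kcal/mol to the value in the gas phase, and the result estimates that step's barrier in the conductor-like model of toluene; the margin on that is 0.8 kcal/mol, the farthest that the span runs from its median; such a margin leaves the continuum model's own error aside. With this step's own numbers the rule reads 3.1 kcal/mol plus 1.6 kcal/mol, or 4.7 kcal/mol; the calculation in the conductor-like model of toluene gives 5.1 kcal/mol; the two lie 0.4 kcal/mol apart, inside the margin; had nothing been added, 2.0 kcal/mol would lie between the two.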